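What happens to the bonds when `COC(=O)C[C:4]1=[CH:9][C@H:3](C)[O:7][C:2](=O)[CH2:5]1>>COC(=O)C[C:4](/[CH:9]=[CH:3]\C)=[CH2:5].O=[C:2]=[O:7]` runs from left to right, and how high is the barrier?

The bonds to break are C5-C2 and C3-O7, and every bond to be made is a second bond between atoms already joined. As drawn, from left to right, this step is a retro-hetero-Diels-Alder loss of carbon dioxide from a 3,6-dihydro-2-pyranone to a diene. The reactant `COC(=O)C[C:4]1=[CH:9][C@H:3](C)[O:7][C:2](=O)[CH2:5]1` is a six-membered ring of C4, C9, C3, O7, C2 and C5, with a double bond between C4 and C9. C2 is the carbonyl carbon of the ring, bonded to O7 and to an exocyclic oxygen. C3 is a stereocentre carrying a methyl group and one hydrogen, and O7 links it to C2. C5 is a methylene group between C2 and C4. C4 carries a side chain, a methylene group ending in a methyl ester, and C9 carries one hydrogen. With C5-C2 and C3-O7 broken, C2 and O7 leave as carbon dioxide `O=[C:2]=[O:7]`, in which O7-C2 rises to a double bond. The four carbons C5, C4, C9 and C3 belong to the diene `[CH2:5]=[C:4](/[CH:9]=[CH:3]\C)CC(=O)OC`: C5-C4 rises to a double bond, C9-C3 rises to a double bond, and C4-C9 drops to a single bond. The C9-C3 double bond is drawn cis, with C4 and the methyl group on the same side.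

The level is B3LYP-D3(BJ)/def2-SVP throughout, and the kind of energy is electronic; every barrier is taken from the reactant at its lowest located minimum; the structures are the gas-phase ones throughout, and a solvent model is laid on them in single-point calculations. For this step a barrier of 40.5 kcal/mol in the gas phase stands beside one of 39.7 kcal/mol in a conductor-like polarizable continuum model of toluene; that makes a shift of -0.8 kcal/mol. Among the steps counted for the class, 493 in all, the median of the shifts is -1.2 kcal/mol, and -2.2 kcal/mol to -0.4 kcal/mol is the span of eight in ten; this step is one of the counted; it lies within that span. Should a further step of the class come up, the class's rule gives that step's barrier in the conductor-like model of toluene as the one in the gas phase less 1.2 kcal/mol; the margin that goes with the estimate is 1.0 kcal/mol, the span's greatest distance from the median; no error of a continuum model is in that margin, only the spread of the shift; with 1.0 kcal/mol of margin on 1.2 kcal/mol, eight cases of ten share the sign of the shift, while its size runs from -2.2 kcal/mol to -0.4 kcal/mol. This step's barrier by the rule is 40.5 kcal/mol less 1.2 kcal/mol, which is 39.3 kcal/mol, and the calculation in the conductor-like model of toluene has 39.7 kcal/mol; the two lie 0.4 kcal/mol apart, inside the margin; with nothing taken off the gap would be 0.8 kcal/mol. This step's gas-phase barrier is better taken from ωB97M-V/def2-TZVP, which on the same geometries gives 48.1 kcal/mol.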